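I start from the drawn step, `C[C:7]1=[CH:5][CH2:9][C:2](=[O:4])[C@@H:6]1C>>C/[C:7]([CH:5]=[CH2:9])=[CH:6]/C.[C-:2]#[O+:4]`. Two bonds have to break: C9-C2 and C6-C2. Nothing new forms between atoms that were apart. The rest is a change of order. C9-C5 rises to a double bond. C7-C6 rises to a double bond. C5-C7 drops to a single bond. C2-O4 is drawn double on the left and triple on the right. The ring as drawn has five atoms: C7, C5, C9, C2 and C6. One methyl group stands on C7 and another on C6, and both stay where they are. C2 and O4 leave as `[C-]#[O+]`, and the other four ring atoms remain as the chain of `C=C/C(C)=C\C`. As drawn, from left to right, this step is a cheletropic loss of carbon monoxide from a cyclic ketone to a diene.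

Now I need energies. The saddle point and the minima on both sides were optimised at B3LYP-D3(BJ)/def2-SVP. Every other level I use is a single point on those geometries. My questions are plain. What does each other level do to the barrier? How high is the barrier at each level? What energy lies between the two sides of the step? What follows is electronic energy at B3LYP-D3(BJ)/def2-SVP in the gas phase wherever nothing else is named, with each barrier counted from the reactant at its lowest located minimum.

I take the shifts ahead of the barriers. Set against B3LYP-D3(BJ)/def2-SVP, B3LYP/def2-SVP//B3LYP-D3(BJ)/def2-SVP moves the barrier, counted from the reactant at its lowest located minimum, by 1.0 kcal/mol, which counts as about the same, both in electronic energy in the gas phase. I note that and go on. Set against B3LYP-D3(BJ)/def2-SVP, PBE0-D3(BJ)/def2-SVP//B3LYP-D3(BJ)/def2-SVP raises the barrier, counted from the reactant at its lowest located minimum, by 7.4 kcal/mol, both in electronic energy in the gas phase. Two shifts remain. Set against B3LYP-D3(BJ)/def2-SVP, M06-2X/6-311+G(d,p)//B3LYP-D3(BJ)/def2-SVP moves the barrier, counted from the reactant at its lowest located minimum, by 0.7 kcal/mol, which counts as about the same, both in electronic energy in the gas phase. One more closes this round. Set against B3LYP-D3(BJ)/def2-SVP, ωB97X-D/def2-TZVP//B3LYP-D3(BJ)/def2-SVP raises the barrier, counted from the reactant at its lowest located minimum, by 5.0 kcal/mol, both in electronic energy in the gas phase.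

Now the barriers, in the same order. My starting number is what the calculation gives for the saddle point, a barrier of 57.7 kcal/mol in electronic energy above the reactant at its lowest located minimum at B3LYP-D3(BJ)/def2-SVP in the gas phase. I write down a barrier of 58.7 kcal/mol in electronic energy above the reactant at its lowest located minimum at B3LYP/def2-SVP//B3LYP-D3(BJ)/def2-SVP in the gas phase next. Then comes a barrier of 65.2 kcal/mol in electronic energy above the reactant at its lowest located minimum at PBE0-D3(BJ)/def2-SVP//B3LYP-D3(BJ)/def2-SVP in the gas phase. The list goes on with a barrier of 58.4 kcal/mol in electronic energy above the reactant at its lowest located minimum at M06-2X/6-311+G(d,p)//B3LYP-D3(BJ)/def2-SVP in the gas phase. I close it with a barrier of 62.7 kcal/mol in electronic energy above the reactant at its lowest located minimum at ωB97X-D/def2-TZVP//B3LYP-D3(BJ)/def2-SVP in the gas phase.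

That leaves the two sides of the step, the ketone on one and the diene with carbon monoxide on the other. The calculation yields a reaction energy in electronic energy between the separate, relaxed molecules of the two sides at B3LYP-D3(BJ)/def2-SVP in the gas phase that comes to 29.9 kcal/mol. I set down a reaction energy in electronic energy between the separate, relaxed molecules of the two sides at B3LYP/def2-SVP//B3LYP-D3(BJ)/def2-SVP in the gas phase that comes to 26.0 kcal/mol next. Then I have a reaction energy in electronic energy between the separate, relaxed molecules of the two sides at PBE0-D3(BJ)/def2-SVP//B3LYP-D3(BJ)/def2-SVP in the gas phase that comes to 40.2 kcal/mol. The next entry is a reaction energy in electronic energy between the separate, relaxed molecules of the two sides at M06-2X/6-311+G(d,p)//B3LYP-D3(BJ)/def2-SVP in the gas phase that comes to 25.2 kcal/mol. My last entry is a reaction energy in electronic energy between the separate, relaxed molecules of the two sides at ωB97X-D/def2-TZVP//B3LYP-D3(BJ)/def2-SVP in the gas phase that comes to 28.2 kcal/mol.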